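The forecaster saw the structures, the bonds that change, the level, the medium and the question. It saw no number of the calculation. I start where it started.

The reactant is `[CH3:1][C:5](=O)[CH2:3]CO`. C5 is the carbonyl carbon. It carries the methyl carbon C1 on one side and the methylene carbon C3 on the other. The hydroxyl group sits on the carbon next to C3. H1 sits on C1. The products are `C=C=O` and `CCO`.

What has to happen? C1-H1 breaks. C3-H1 forms. C5-C3 breaks. C1-C5 rises to a double bond. That makes one bond formed and two broken, all in the same step. The carbonyl oxygen stays on C5. The hydroxyl group stays out of the bonds that change. C1 ends as the terminal carbon of the first product. C3 ends as the methyl carbon of the second. The reacting atoms C1, C5, C3 and H1 make a ring of four atoms at the transition state. That is my frame. Four atoms carry the whole event.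

Now the forecaster's line of thought. The forecaster reasoned that so tight a ring would force poor overlap on the migrating hydrogen. It judged such a geometry costly. The forecaster assumed that nothing next to the reacting atoms would help much. The forecaster judged the reaction to be uphill, with a high-energy cumulene as product. It concluded that the transition state should lie late and look like the products. By then C5-C3 should be largely broken and stretched a long way. C1-H1 should be stretched as well, with H1 roughly midway between its two partners. The forecaster expected the uphill reaction to push the barrier toward the top of the range it assumed for four-centre hydrogen shifts.

Now the calculation. I take the questions in order: how high, how long, how far. Energies need one convention: what follows is electronic energy at ωB97M-V/def2-TZVP on geometries from B3LYP-D3(BJ)/def2-SVP in the gas phase wherever nothing else is named, with each barrier counted from the minimum at the reactant end of the path.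

I start with the whole reaction, which carries a 25.9 kcal/mol reaction energy in electronic energy between the minima at the two ends of the path at ωB97M-V/def2-TZVP//B3LYP-D3(BJ)/def2-SVP in the gas phase.

Then the climb to the saddle point. In the calculation, the barrier in electronic energy above the minimum at the reactant end of the path in the gas phase, always with the saddle point and the minima on both sides as optimised at B3LYP-D3(BJ)/def2-SVP, comes to 88.4 kcal/mol at B3LYP-D3(BJ)/def2-SVP, 88.6 kcal/mol at M06-2X/def2-TZVP and 90.0 kcal/mol at ωB97M-V/def2-TZVP. The blind forecast of 82.0 kcal/mol for the barrier in electronic energy above the minimum at the reactant end of the path at ωB97M-V/def2-TZVP//B3LYP-D3(BJ)/def2-SVP in the gas phase was 8.0 kcal/mol too low.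

Next, how long. I go to the bond that H1 leaves. Here I read a C1-H1 distance of 1.10 Å at the reactant end of the path, and then a C1-H1 distance of 1.60 Å at the transition state. The forecast of 1.40 Å for C1-H1 was 0.20 Å too short.

Now the carbon-carbon bond that has to break. The optimised structures give a C5-C3 distance of 1.52 Å at the reactant end of the path, and then a C5-C3 distance of 1.85 Å at the transition state. The forecast of 2.15 Å for C5-C3 was 0.30 Å too long.

Then C3, where H1 lands. I note a C3-H1 distance of 1.46 Å, and then a C3-H1 distance of 1.10 Å at the product end of the path. C3-H1 at the transition state, 1.46 Å, is shorter than C1-H1, 1.60 Å.

Lengths are done. I switch to bond orders and charges, and for these, the charges are IAO charges and the bond orders are of Wiberg's kind, in the IAO basis, at B3LYP-D3(BJ)/def2-SVP.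

Around H1 the transition state shows a C3-H1 bond order of 0.27 at the transition state and a C1-H1 bond order of 0.25. The carbon skeleton there shows a C5-C3 bond order of 0.54 and a C1-C5 bond order of 1.40.

Where does charge go? H1 carries a charge of 0.15 e on H1 at the reactant end of the path and a charge of 0.29 e on H1 at the transition state. C5 carries a charge of 0.39 e on C5 at the reactant end of the path and a charge of 0.29 e on C5 at the transition state. C1 carries a charge of -0.44 e on C1 at the reactant end of the path and a charge of -0.43 e on C1 at the transition state. C3 carries a charge of -0.31 e on C3 at the reactant end of the path and a charge of -0.34 e on C3 at the transition state.

How far has each bond come? C1-H1 stands at 74% of its change in bond order. For the carbon-carbon bond, C5-C3 stands at 45% of its change in bond order. At the receiving end of H1, C3-H1 stands at 29% of its change in bond order. Across the step, the three forming and breaking bonds have made 49% of their change in bond order on average. I also note a synchronicity of 0.75 at the transition state. The path runs in one stage.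

The position of the transition state remains: the blind forecast that the transition state would be late does not hold: this is a central transition state.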